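Look at the reactant on the board, `[O:1]=[C:7](/[CH:4]=[C:3](\[O:5][SiH3:8])C(F)(F)F)c1ccc(F)cc1`, and start with the silyl group. Si8 sits on O5, and O5 sits on C3, which also carries a trifluoromethyl group. C4 links C3 to C7, and C7 carries the carbonyl oxygen O1 and an aryl ring. What has to happen? O1-Si8 forms and O5-Si8 breaks, and the silyl group moves from O5 to O1.

What do you change? Only the aryl group on C7: the 4-fluorophenyl member above becomes the 3-(trifluoromethyl)phenyl member, `[O:1]=[C:7](/[CH:4]=[C:3](\[O:5][SiH3:8])C(F)(F)F)c1cccc(C(F)(F)F)c1`. The aryl group stands next to O1, and its substituent sits out on the ring, away from O1, Si8 and O5.

What would you expect from these structures? The forecaster reasoned that the 4-fluorophenyl ring would make O1 the better donor toward silicon. It reasoned that the 3-(trifluoromethyl)phenyl ring would stabilise negative charge on the frame at the transition state. The forecaster concluded that the two barriers would come out about the same, because these effects would oppose each other and the substituent would be remote from every reacting atom. It expected a residual gap between them.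

Now the energies: energies are given in electronic energy at ωB97M-V/def2-TZVP//B3LYP-D3(BJ)/def2-SVP in the gas phase, unless something else is named, and a barrier is counted from the minimum at the reactant end of the path. The blind forecast that the two barriers would come out about the same does not hold: the barrier in electronic energy above the minimum at the reactant end of the path at ωB97M-V/def2-TZVP//B3LYP-D3(BJ)/def2-SVP in the gas phase for the 4-fluorophenyl member, 5.7 kcal/mol, is lower than that for the 3-(trifluoromethyl)phenyl member, 6.9 kcal/mol. On the size of the gap, the blind forecast of 0.6 kcal/mol for the gap between the two barriers in electronic energy above the minimum at the reactant end of the path at ωB97M-V/def2-TZVP//B3LYP-D3(BJ)/def2-SVP in the gas phase came out 0.6 kcal/mol too small. Set side by side, the barrier in electronic energy above the minimum at the reactant end of the path at ωB97M-V/def2-TZVP//B3LYP-D3(BJ)/def2-SVP in the gas phase of the 4-fluorophenyl member lies 1.2 kcal/mol below that of the 3-(trifluoromethyl)phenyl member.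

Next, the saddle points, with one convention for what comes: by bond order is meant the Wiberg bond order in the IAO basis, at B3LYP-D3(BJ)/def2-SVP. O1 sits on C7, the carbon that bears the changed group. The bond to ask about is O1-Si8, then O5-Si8. O1-Si8 at the transition state of the 4-fluorophenyl member, 1.92 Å, and O5-Si8, 1.91 Å, are about the same. Turn to the other member: O1-Si8 at the transition state of the 3-(trifluoromethyl)phenyl member, 1.92 Å, and O5-Si8, 1.91 Å, are about the same. And beyond those lengths? The two members are about the same in the O1-Si8 distance, the O5-Si8 distance, the mean share of their change in bond order that the two forming and breaking bonds have made and the synchronicity, all at the transition state. As for the place on the path, the transition state is central in both members.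

Where does the step end? The reaction energy in electronic energy between the minima at the two ends of the path at ωB97M-V/def2-TZVP//B3LYP-D3(BJ)/def2-SVP in the gas phase for the 3-(trifluoromethyl)phenyl member, 1.3 kcal/mol, and that for the 4-fluorophenyl member, 1.5 kcal/mol, are about the same.

One last look, at the method that made the geometries. There you find a barrier of 5.8 kcal/mol in electronic energy above the minimum at the reactant end of the path at B3LYP-D3(BJ)/def2-SVP in the gas phase for the 4-fluorophenyl member. Beside it stands a barrier of 6.5 kcal/mol in electronic energy above the minimum at the reactant end of the path at B3LYP-D3(BJ)/def2-SVP in the gas phase for the 3-(trifluoromethyl)phenyl member.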